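`[H]/[N:1]=[C:4](\N)[C:9](C)(N)[C:3](=O)O`

Begin with the ring in which everything happens: at the saddle point the reacting atoms N1, C4, C9 and C3 form a ring of four atoms. What does that ring have to accomplish? The reactant `[H]/[N:1]=[C:4](\N)[C:9](C)(N)[C:3](=O)O` carries the carboxyl carbon C3 on C9, a carbon that also bears a methyl group and an amino group. Next to C9 sits C4, which holds an amino group and is doubly bonded to the imine nitrogen N1. In the product `C/[C:9](N)=[C:4](\N)[NH:1][C:3](=O)O` the carboxyl group stands on N1. So the N1-C3 bond forms and the C3-C9 bond breaks. As drawn, N1-C4 drops to a single bond and C4-C9 rises to a double bond. The carboxyl group has moved from carbon to nitrogen across the C4 atom that lies between them.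

That much can be read from the structures. What has to be known next is the height of the saddle point, and a height means something only once its convention is fixed. Here energies are given in electronic energy at B3LYP-D3(BJ)/def2-SVP in the gas phase, unless something else is named, and a barrier is counted from the minimum at the reactant end of the path. The saddle point and the minima on both sides were optimised at that level, and every other level is a single point on those structures. How high is the barrier at the level of the geometries, and what does each other level give?

Asked for all four at once, the calculation answers that keeping the structures of the saddle point and of the minima on both sides as B3LYP-D3(BJ)/def2-SVP gave them, the barrier in electronic energy above the minimum at the reactant end of the path in the gas phase is 45.8 kcal/mol at B3LYP-D3(BJ)/def2-SVP, 44.9 kcal/mol at B3LYP/def2-SVP, 49.8 kcal/mol at M06-2X/def2-TZVP and 49.6 kcal/mol at ωB97M-V/def2-TZVP.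

Where does the product end lie against the reactant end? The level of the geometries yields a -4.0 kcal/mol reaction energy in electronic energy between the minima at the two ends of the path at B3LYP-D3(BJ)/def2-SVP in the gas phase. Left without its dispersion term, the calculation has a -5.4 kcal/mol reaction energy in electronic energy between the minima at the two ends of the path at B3LYP/def2-SVP//B3LYP-D3(BJ)/def2-SVP in the gas phase. The next level returns a -2.5 kcal/mol reaction energy in electronic energy between the minima at the two ends of the path at M06-2X/def2-TZVP//B3LYP-D3(BJ)/def2-SVP in the gas phase. The remaining one brings a -0.4 kcal/mol reaction energy in electronic energy between the minima at the two ends of the path at ωB97M-V/def2-TZVP//B3LYP-D3(BJ)/def2-SVP in the gas phase.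

How large is each shift of the barrier against the level of the geometries? In the same order of levels, going from B3LYP-D3(BJ)/def2-SVP to B3LYP/def2-SVP//B3LYP-D3(BJ)/def2-SVP, in electronic energy in the gas phase, moves the barrier, counted from the minimum at the reactant end of the path, by 1.0 kcal/mol, which counts as about the same. Next, going from B3LYP-D3(BJ)/def2-SVP to M06-2X/def2-TZVP//B3LYP-D3(BJ)/def2-SVP, in electronic energy in the gas phase, raises the barrier, counted from the minimum at the reactant end of the path, by 4.0 kcal/mol. Finally, going from B3LYP-D3(BJ)/def2-SVP to ωB97M-V/def2-TZVP//B3LYP-D3(BJ)/def2-SVP, in electronic energy in the gas phase, raises the barrier, counted from the minimum at the reactant end of the path, by 3.8 kcal/mol.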